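`C[S@@:2](=[O:9])[S:1][CH2:3]c1c(F)c(F)c(F)c(F)c1F`

Notes to self on this step, straight from the drawing: one sulfur, S2, carries a methyl group and a doubly bonded oxygen, O9, and the other sulfur, S1, is bonded to a methylene carbon, C3, that bears a pentafluorophenyl ring: `C[S@@:2](=[O:9])[S:1][CH2:3]c1c(F)c(F)c(F)c(F)c1F>>C[S:2][OH:9].Fc1c(F)c(F)c([CH:3]=[S:1])c(F)c1F`.

As drawn, from left to right, this step is a syn elimination of a thiosulfinate over five centres, giving a thiocarbonyl compound and a sulfenic acid.

The left side is one molecule, the thiosulfinate, and its named atoms make an open chain: O9, S2, S1, C3, H3. The right side is two molecules: the sulfenic acid `C[S:2][OH:9]`, which holds S2, O9 and H3, and the thiocarbonyl compound `Fc1c(F)c(F)c([CH:3]=[S:1])c(F)c1F`, which holds S1 and C3 and the fluorinated ring. One bond is new on the product side: H3-O9, and O9 is now the hydroxyl oxygen of the acid. Two bonds are gone: H3-C3, and S1-S2, the link between the two sulfurs. That link is what separates the two product molecules. C3-S1 rises to a double bond, which is the thiocarbonyl group of the product. S2-O9 drops to a single bond. In the reactant S2 is a stereocentre, drawn with a defined configuration; in the sulfenic acid S2 has two bonds and carries no stereo mark. Neither side has a formal charge as drawn. C3 holds two hydrogens in the reactant, H3 being the one of the pair that moves, and one hydrogen in the product.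

A reaction energy here is the product side's energy less the reactant side's, taken between the separate, relaxed molecules of the two sides; the level is B3LYP-D3(BJ)/def2-SVP in the gas phase, for geometries and harmonic frequencies too; in this class one molecule becomes two; 298.15 K, every species an ideal gas at 1 atm. This step's reaction energy is 17.7 kcal/mol in electronic energy and 3.2 kcal/mol in free energy: a correction of -14.5 kcal/mol. -12.7 kcal/mol is the entropy term by itself: splitting one molecule into two trades vibration for translation and rotation; the rest of the correction, -1.8 kcal/mol, is zero-point energy and thermal enthalpy. Whatever the class, over 8,144 computed steps in which one molecule becomes two, the largest with 24 non-hydrogen atoms, the median of the corrections is -15.1 kcal/mol and four in five fall between -17.1 kcal/mol and -13.3 kcal/mol; where no class is known, take 15.1 kcal/mol off the electronic reaction energy and keep a margin of 2.0 kcal/mol. The margin is too narrow for some kinds of splitting, though, which take off about 18 kcal/mol. -14.2 kcal/mol is the median correction of 83 counted steps of this one class; four in five of them lie from -15.4 kcal/mol to -13.5 kcal/mol; this step lies inside that range. The reaction energy in free energy of a further step of this class is estimated by its electronic reaction energy less 14.2 kcal/mol, the margin being 1.2 kcal/mol, as far as that range reaches from the median; both margins are on the correction between the two kinds of energy, neither on the level's own error. For this step the coarser estimate is 2.6 kcal/mol, the computed value 3.2 kcal/mol: 0.6 kcal/mol away, inside the coarser rule's margin of 2.0 kcal/mol. The class's rule yields 17.7 kcal/mol less 14.2 kcal/mol, that is 3.5 kcal/mol, and leaves 0.3 kcal/mol to the computed 3.2 kcal/mol: inside the class's margin of 1.2 kcal/mol; here the class's rule comes nearer.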